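The forecaster thought first of the four-membered ring and of the two aromatic rings on one of its carbons. The step as drawn is `O=[C:7]1[CH2:5][C@:3](c2ccccc2)(c2cccnc2)[O:1]1>>O=[C:7]=[O:1].c1ccc([C:3](c2cccnc2)=[CH2:5])cc1`. As drawn, from left to right, this step is a loss of carbon dioxide from a beta-lactone ([2+2] cycloreversion to an alkene).

What do the structures alone fix? The ring holds O1, C3, C5 and C7. C3 bears the phenyl group and the pyridyl group as well as O1, C5 is a methylene, and C7 carries the carbonyl oxygen. C3-O1 breaks and C5-C7 breaks. C5-C3 rises to a double bond, and O1-C7 rises to a double bond in carbon dioxide. In the drawn products, C7 stays joined to O1 and C3 stays joined to C5, one pair as carbon dioxide and the other inside the alkene.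

Which end of the ring should give way with more ease? The forecaster reasoned that stretching C3-O1 would leave positive character on C3 and that both aromatic rings would delocalize it. It expected O1, as part of an ester, to be able to hold negative charge. The methylene at C5 should give no help toward breaking C5-C7. The pyridyl ring was thought to stabilize a cation less well than phenyl, but the forecaster judged that the benefit would remain.

What height and what shape should follow from that? The forecaster concluded that C3-O1 would be far along toward rupture at the transition state, and that C5-C7 would only have started to stretch. It expected the two aromatic groups to lower the cost of stretching the carbon-oxygen bond and to bring the barrier below that of a bare lactone. The forecaster pictured a long C3-O1 and a modestly lengthened C5-C7 at that point. The forecaster judged that the transition state would sit in the middle of the path, neither clearly early nor clearly late.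

How high is the climb? What follows is enthalpy at ωB97X-D/def2-TZVP on geometries from B3LYP-D3(BJ)/def2-SVP in the gas phase wherever nothing else is named, with each barrier counted from the minimum at the reactant end of the path. The calculation gives a barrier in enthalpy above the minimum at the reactant end of the path at ωB97X-D/def2-TZVP//B3LYP-D3(BJ)/def2-SVP in the gas phase that comes to 31.7 kcal/mol. The blind forecast of 30.0 kcal/mol for the barrier in enthalpy above the minimum at the reactant end of the path at ωB97X-D/def2-TZVP//B3LYP-D3(BJ)/def2-SVP in the gas phase was 1.7 kcal/mol too low, which counts as a hit.

Where do carbon dioxide and the alkene end up? The balance of the step comes to a -16.0 kcal/mol reaction energy in enthalpy between the minima at the two ends of the path at ωB97X-D/def2-TZVP//B3LYP-D3(BJ)/def2-SVP in the gas phase.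

What happens to the carbon-carbon bond of the ring? The optimised structures have C5-C7 at 1.52 Å at the reactant end of the path and C5-C7 at 1.67 Å at the transition state. The forecast of 1.75 Å for C5-C7 was 0.08 Å too long, which counts as a hit.

And the carbon-oxygen bond at the other side of the ring? Here the computed geometries have C3-O1 at 1.47 Å at the reactant end of the path and C3-O1 at 2.29 Å at the transition state. The forecast of 2.10 Å for C3-O1 was 0.19 Å too short.

How far has each bond come at the saddle point? By bond order is meant the Wiberg bond order in the IAO basis, by charge the IAO charge, at B3LYP-D3(BJ)/def2-SVP. For the two breaking bonds, the bond order of C5-C7 at the transition state, 0.70, is larger than that of C3-O1, 0.14. The other two ring bonds stand with a bond order of 1.15 for C5-C3 at the transition state and a bond order of 1.47 for O1-C7. C5-C7 stands at 26% of its change in bond order, and C3-O1 stands at 85% of its change in bond order.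

What kind of path is this, then? The path runs in one stage. Along the path C5-C7 lags behind C3-O1. On average the two breaking bonds stand at 56% of their change in bond order at the transition state. The blind forecast that the transition state would be central holds: this is a central transition state.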